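I start at the reactant end, with nothing changed yet. One partner is `C[C:8](C#N)=[N+:3]=[N-:7]`. Its carbon C8 carries a methyl group and a cyano group and is drawn with a double bond to N3. N3 has the formal positive charge, and the terminal N7 has the negative one. The other partner is `Cl[C:4]#[CH:6]`, an alkyne with chlorine on C4 and a hydrogen on C6. The product is `C[C@@:8]1(C#N)[N:3]=[N:7][C:4](Cl)=[CH:6]1`, a ring of five atoms as drawn.

I list the changes. C8-C6 forms. N7-C4 forms. These two new bonds tie the ends of the three-atom unit C8, N3, N7 to the two alkyne carbons. C8-N3 drops to a single bond. The triple bond C6-C4 is drawn as a double bond in the product. At the transition state the reacting atoms form a ring of five atoms.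

Now my questions. How many stages does the path have? Where on it does the transition state lie? How high is the barrier? Where does each of the two new bonds stand along the way?

I fix my conventions, then I walk. For the energies, energies are given in electronic energy at B3LYP-D3(BJ)/def2-SVP in the gas phase, unless something else is named, and a barrier is counted from the complex of the two partners. For the electronic bookkeeping, the charges are IAO charges and the bond orders are of Wiberg's kind, in the IAO basis.

I look at the two gaps, C8 to C6 and N7 to C4, near the start of the stretch. In the calculation, at 3% of the stretch of the path in which the bonds change the electronic energy at B3LYP-D3(BJ)/def2-SVP in the gas phase is 12.0 kcal/mol above the complex of the two partners, with C8-C6 at 2.55 Å (bond order 0.07), N7-C4 at 2.58 Å (0.06).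

Next I ask about the shape of the whole path. The computed answer is that the path has a single stage. I take that and go on.

Where is the top? Along the computed path, the transition state lies at 30% of the stretch of the path in which the bonds change. As for its character, judged by how far the bond changes have come, the transition state is early. I want the two gaps at the top as well. There, at 30% of the stretch of the path in which the bonds change the electronic energy at B3LYP-D3(BJ)/def2-SVP in the gas phase is 18.9 kcal/mol above the complex of the two partners, with C8-C6 at 2.27 Å (bond order 0.27), N7-C4 at 2.30 Å (0.24).

How high is that, stated as a barrier? The path's own level gives an 18.9 kcal/mol barrier in electronic energy above the complex of the two partners at B3LYP-D3(BJ)/def2-SVP in the gas phase. A single-point energy on the same geometry yields a 20.8 kcal/mol barrier in electronic energy above the complex of the two partners at ωB97M-V/def2-TZVP//B3LYP-D3(BJ)/def2-SVP in the gas phase.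

Now the two new bonds, each taken by itself. For the carbon-carbon bond, C8-C6 reaches half of its change at 45% of the stretch of the path in which the bonds change. For the nitrogen-carbon bond, N7-C4 reaches half of its change at 53% of that stretch.

One thing remains to look at. It is the product end, where the ring atoms C8, N3, N7, C4 and C6 are all joined as drawn. I check the same two distances and the energy there. Close to the end of the stretch, at 98% of the stretch of the path in which the bonds change the electronic energy at B3LYP-D3(BJ)/def2-SVP in the gas phase is 38.1 kcal/mol below the complex of the two partners, with C8-C6 at 1.58 Å (bond order 0.95), N7-C4 at 1.57 Å (0.96).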